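`N#Cc1cccc([C@@H:7]([CH3:4])[O:8][CH:3]=[O:6])c1`

C7, the carbon that joins the side chain to the benzene ring, carries four different groups as drawn: that ring, the methyl carbon C4, the ester oxygen O8 and one hydrogen. It is a stereocentre. C4 carries three hydrogens, among them H4. O8 is bonded in turn to the formyl carbon C3, which bears one hydrogen and a double bond to O6. The ring also carries a cyano group, meta to C7. The reaction as drawn is `N#Cc1cccc([C@@H:7]([CH3:4])[O:8][CH:3]=[O:6])c1>>N#Cc1cccc([CH:7]=[CH2:4])c1.[O:8]=[CH:3][OH:6]`.

The step drawn here, read from left to right, is an ester pyrolysis (syn elimination of an acid from a carboxylic or carbonic ester).

Which bonds are lost? Two single bonds break: H4-C4, at the methyl carbon, and C7-O8, the bond that ties the formate unit to the benzylic carbon.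

Where does H4 go? It leaves C4 for O6, the formyl oxygen, and H4-O6 forms. This is the one bond that forms as drawn. C4 and O6 are not bonded to each other in the reactant: they are linked through the chain of C7, O8 and C3.

What becomes of the bonds in that chain? C3-O6 drops to a single bond. O8-C3 rises to a double bond. C4-C7 rises to a double bond. The bonds of the benzene ring and of the cyano group stand on no list of changes.

Which atoms take part? At the saddle point the reacting atoms form a ring of six atoms: H4, C4, C7, O8, C3 and O6.

What is new in the products? One molecule has become two. The first is a styrene with the cyano group still meta on its ring: C7 now bears the ring, one hydrogen and a double bond to C4, which bears two hydrogens, and the stereocentre is gone. The second is formic acid, in which O6 bears the former H4 and O8 is now the carbonyl oxygen.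

Both barriers count from the reactant at its lowest located minimum, at B3LYP-D3(BJ)/def2-SVP, with geometries and harmonic frequencies of that level, as an ideal gas at 298.15 K and 1 atm; in this class one molecule passes through the saddle point. From electronic to Gibbs free energy a barrier adds three changes: zero-point energy, thermal enthalpy, and entropy times minus the temperature. This reaction's barrier: 44.4 kcal/mol in electronic energy, 39.5 kcal/mol in free energy; the correction is -4.9 kcal/mol. The entropy term alone comes to -0.5 kcal/mol: a single molecule keeps its translation and nearly all its rotation on the way to the saddle point. 208 reactions counted for the class: a median correction of -4.8 kcal/mol, four in five between -5.8 kcal/mol and -3.8 kcal/mol; here it lies inside that range. What to try on a further reaction of the class: take off 4.8 kcal/mol, allow a margin of 1.0 kcal/mol; at least four cases in five stayed inside that. 44.4 kcal/mol less 4.8 kcal/mol leaves 39.6 kcal/mol; computed: 39.5 kcal/mol; the gap, 0.1 kcal/mol, lies inside the margin.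

How often such an estimate holds was counted on some computed cases of the class; for further cases it may hold less often.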